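Two bonds have to be made in `CC(=O)[N-:1]/[N+:4](C)=[N:2]/C.C[C:7]#[CH:9]>>CC(=O)[N:1]1[N:4](C)[N:2](C)[C:7](C)=[CH:9]1`: N2-C7 and N1-C9. As drawn, from left to right, this step is a 1,3-dipolar cycloaddition of an azimine to an alkyne. N2-N4, a double bond on the left, drops to a single bond. C7-C9 is drawn triple on the left and double on the right. Every atom bonded to a neighbour on the left stays bonded to it on the right. The three nitrogen atoms form a chain with N4 in the middle. N4 carries a methyl group and the formal positive charge. N1, at one end of the chain, carries the acetyl group and the formal negative charge; N2, at the other end, carries a methyl group. In the alkyne, C7 bears the methyl group and C9 bears the hydrogen. On the right N2 is drawn bonded to C7 and N1 to C9, so the chain and the alkyne carbons close into a five-membered ring of N1, N4, N2, C7 and C9. The formal charges of the left-hand drawing are gone from the right-hand one.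

In what follows, bond orders are Wiberg bond orders in the IAO basis and charges are IAO charges. Likewise, energies are given in electronic energy at B3LYP-D3(BJ)/def2-SVP in the gas phase, unless something else is named, and a barrier is counted from the complex of the two partners. The pairs to watch are N2 with C7 and N1 with C9: 4% into the stretch of the path in which the bonds change, the electronic energy at B3LYP-D3(BJ)/def2-SVP in the gas phase stands at 8.3 kcal/mol above the complex of the two partners; N2-C7 is 2.60 Å long (bond order 0.07), N1-C9 is 2.54 Å long (0.07). Where does the transition state lie? The transition state lies at 40% of the stretch of the path in which the bonds change. Judged by how far the bond changes have come, the transition state is early. How high is that saddle point? The calculation gives a barrier in electronic energy above the complex of the two partners at B3LYP-D3(BJ)/def2-SVP in the gas phase that comes to 15.9 kcal/mol. Beside it stands a barrier in electronic energy above the complex of the two partners at ωB97M-V/def2-TZVP//B3LYP-D3(BJ)/def2-SVP in the gas phase that comes to 19.3 kcal/mol. At that saddle point N1, N4, N2, C7 and C9 form a ring of five atoms. Which of the two new bonds, N1-C9 or N2-C7, has come further there? At the transition state, N1-C9 and N2-C7 are about equally far along. And do they change together or one after the other? Along the path N1-C9 and N2-C7 change together. In detail, N2-C7 reaches half of its change at 55% of the stretch of the path in which the bonds change, and N1-C9 reaches half of its change at 54% of that stretch.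

Again N2 with C7 and N1 with C9 are the atoms to look at: 50% into the stretch of the path in which the bonds change, the electronic energy at B3LYP-D3(BJ)/def2-SVP in the gas phase stands at 14.4 kcal/mol above the complex of the two partners; N2-C7 is 2.05 Å long (bond order 0.47), N1-C9 is 2.04 Å long (0.46). At 50% of that stretch the path is not yet at its end: the energy there lies 63.6 kcal/mol above the minimum at the product end of the path. The calculation assigns the step a -49.2 kcal/mol reaction energy in electronic energy between the minima at the two ends of the path at B3LYP-D3(BJ)/def2-SVP in the gas phase.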